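`C[C@@:4]1(c2ccncc2)[CH2:2][CH:9]=[N:1]1>>C/[C:4](c1ccncc1)=[N:1]\[CH:9]=[CH2:2]`

`C[C@@:4]1(C2CCC2)[CH2:2][CH:9]=[N:1]1>>C/[C:4](C1CCC1)=[N:1]\[CH:9]=[CH2:2]`

The two reactions shown share their class: either one, taken from left to right as drawn, is a four-electron ring opening of a 1-azetine.

The single change between the two structures is the group on C4: the 4-pyridyl member has a pyridine ring there, joined through the ring carbon opposite its nitrogen, and the cyclobutyl member has a cyclobutane ring, joined through one of its carbons. On the left-hand side of each reaction stands a four-membered ring of three carbons and one nitrogen. In that ring, C4 is bonded to C2, C2 to C9, C9 to N1 by a double bond, and N1 to C4. On the right-hand side of each reaction the ring is gone, and an open chain runs C2, C9, N1, C4. The same bonds change in both members. C2-C4 breaks. C2-C9 rises to a double bond. C9-N1 drops to a single bond. N1-C4 rises to a double bond. The changed group sits directly on C4 on both sides, held there by a single bond, and C4 is one of the atoms whose bonds change. On the left-hand side C4 has four neighbours: the group, the methyl carbon, C2 and N1. On the right-hand side it has three, with C2 gone.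

The four reaction energies are computed at B3LYP-D3(BJ)/def2-SVP for the gas phase; reactants and products keep the structures optimised at B3LYP-D3(BJ)/def2-SVP, where their harmonic frequencies are computed as well; both reaction energies are defined alike: the difference between the reactant and the product, each at its lowest located minimum, with the left-hand side subtracted; reaction energies are ranked with their signs, the more negative being the lower, and not ranked at 1.0 kcal/mol or less apart; in the free energies the temperature is 298.15 K and each molecule is an ideal gas at 1 atm.

The reaction energies in electronic energy are -11.7 kcal/mol (the 4-pyridyl member) and -8.5 kcal/mol (the cyclobutyl member); the two differ by 3.2 kcal/mol, with the 4-pyridyl member the lower.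

In free energy the 4-pyridyl member shows a reaction energy of -13.5 kcal/mol, the cyclobutyl member one of -10.9 kcal/mol; the difference comes to 2.6 kcal/mol, and the lower value belongs to the 4-pyridyl member.

The cyclobutyl member's reaction energy less the 4-pyridyl member's equals the energy of an exchange on paper, in which the cyclobutyl member's reaction runs forwards and the 4-pyridyl member's backwards.

The 4-pyridyl member's reaction energy shifts by -1.8 kcal/mol between electronic energy and free energy; the cyclobutyl member's shifts by -2.4 kcal/mol; the difference was +3.2 kcal/mol and becomes +2.6 kcal/mol: a change of 0.6 kcal/mol.

For 313 pairs from 264 reactions of the class, this change of the kind of energy shifts a reaction energy by 1.5 kcal/mol and the difference within a pair by 0.4 kcal/mol, median sizes; in eight pairs out of ten the difference changes by at most 1.0 kcal/mol; for the 232 pairs that can be ranked in electronic energy, the ranking in free energy is the same in 198, reversed in none and too close to call in 34; that count includes this pair.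

In the case of one more pair from this class, take the difference in free energy to be its value in electronic energy: within 1.0 kcal/mol of that value eight times out of ten; the lower member stays the lower in 198 of 232 pairs that can be ranked; single reaction energies are shifted at least twice as much, 1.5 kcal/mol against 0.4 kcal/mol in the median; the counts compare one setting with the other and give no verdict on the harmonic treatment.

The rule, applied to this pair, misses by 0.6 kcal/mol, within the 1.0 kcal/mol allowed; the 4-pyridyl member stays the lower member, in electronic energy and in free energy.

How often such an estimate holds was counted on some computed cases of the class; for further cases it may hold less often.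

On the same geometries the more reliable ωB97M-V/def2-TZVP gives electronic reaction energies of -4.7 kcal/mol for the 4-pyridyl member and -3.6 kcal/mol for the cyclobutyl member. In free energy, by the same corrections as above, they become -6.5 kcal/mol for the 4-pyridyl member and -6.0 kcal/mol for the cyclobutyl member, so there the two reaction energies are too close to rank.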